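`c1ccc([N-:4][N+:1]#[CH:5])cc1.C[CH:3]=[CH2:9]`

As drawn, a phenyl ring sits on N4 of the one reactant and a methyl group on C3 of the other, and the step reads `c1ccc([N-:4][N+:1]#[CH:5])cc1.C[CH:3]=[CH2:9]>>C[C@H:3]1[CH:5]=[N:1][N:4](c2ccccc2)[CH2:9]1`. As drawn, from left to right, this step is a 1,3-dipolar cycloaddition of a nitrile imine to an alkene. The left-hand molecule, `[CH:5]#[N+:1][N-:4]c1ccccc1`, has a chain of three atoms, C5, N1 and N4. C5 carries one hydrogen and is joined to N1 by a triple bond; N1 bears a formal positive charge, and N4, joined to N1 by a single bond, bears a formal negative charge. The other molecule, `[CH2:9]=[CH:3]C`, is propene: C3 and C9 share a double bond, C3 carries one hydrogen, and C9 is a methylene end. The product, `C[C@H:3]1[CH:5]=[N:1][N:4](c2ccccc2)[CH2:9]1`, is a five-membered ring without formal charges, its atoms in the order C3, C5, N1, N4, C9. Two bonds are new on this side: C5-C3 forms between the two carbons that carry one hydrogen each, and N4-C9 forms between the nitrogen with the phenyl ring and the methylene end. No bond is gone outright. C3-C9 drops to a single bond, and C5-N1 is drawn as a double bond in the ring. C3 now has four different neighbours and is drawn as a stereocentre of one configuration. One set of geometries, optimised at B3LYP-D3(BJ)/def2-SVP, serves both levels; reaction energies are differences between the separate, relaxed molecules of the two sides; all energies are electronic energies in the gas phase. From M06-2X/def2-TZVP to ωB97M-V/def2-TZVP this step's reaction energy goes from -64.8 kcal/mol to -67.8 kcal/mol; the shift is -3.0 kcal/mol. For this class (323 counted steps), the median shift is -3.4 kcal/mol and eight of ten fall between -4.1 kcal/mol and -2.9 kcal/mol; this step is among those counted and lies inside that span. Given a further step of the class, the reaction energy at ωB97M-V/def2-TZVP is estimated as the one at M06-2X/def2-TZVP less 3.4 kcal/mol, allowing 0.7 kcal/mol, that span's farthest reach from its median; the margin tells how well the one level can stand in for the other in this class, not how accurate either is. Worked on this step, -64.8 kcal/mol less 3.4 kcal/mol makes -68.2 kcal/mol, against -67.8 kcal/mol at ωB97M-V/def2-TZVP, a gap of 0.4 kcal/mol, inside the margin.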